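How many ways can these two molecules join into a ring, and what tells those ways apart?

All four paths start from the same pair, the diene `C/[CH:2]=[CH:1]/[CH:7]=[CH2:8]` and the dienophile `COC[C:4](C)=[S:6]`, and they differ in two things. Look at the ends of the diene: C2 carries a methyl group, and C8 is a methylene end with no substituent. Now look at the dienophile: C4 carries a methyl group and a methoxymethyl group, and it is double-bonded to S6. Sulfur can bond to either end of the diene, and C4 then bonds to the other end. With sulfur on C8, the reaction is `C/[CH:2]=[CH:1]/[CH:7]=[CH2:8].COC[C:4](C)=[S:6]>>COC[C@@:4]1(C)[C@@H:2](C)[CH:1]=[CH:7][CH2:8][S:6]1`, and C2-C4 and C8-S6 form. With sulfur on C2, the reaction is `C/[CH:2]=[CH:1]/[CH:7]=[CH2:8].COC[C:4](C)=[S:6]>>COC[C@:4]1(C)[CH2:8][CH:7]=[CH:1][C@@H:2](C)[S:6]1`, and C8-C4 and C2-S6 form. Each of these two orientations then comes in an endo and an exo form, with the methoxymethyl group as the reference group for those names. That gives four paths, named endo sulfur at less-substituted end, exo sulfur at more-substituted end, exo sulfur at less-substituted end, and endo sulfur at more-substituted end.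

Some things are shared. Whichever way the pair joins, the atoms C2, C1, C7, C8, C4 and S6 close a ring of six atoms. C1-C7 rises to a double bond. C2-C1 drops to a single bond, C7-C8 drops to a single bond, and C4-S6 drops to a single bond. The open questions are these. Which end of the diene takes the sulfur at the lower saddle point? What does the choice of endo or exo change, and by how much? How long are the two new bonds at each transition state? Where does the charge sit?

One convention before we go on: bond orders are Wiberg bond orders in the IAO basis and charges are IAO charges, at B3LYP-D3(BJ)/def2-SVP. Now the new bonds, path by path. One optimised saddle point has 2.36 Å for C2-C4 and 2.44 Å for C8-S6 at the transition state of the endo sulfur at less-substituted end path, and there at the transition state of the endo sulfur at less-substituted end path, C8-S6 and C2-C4 are about equally far along. Another has 2.27 Å for C8-C4 and 2.61 Å for C2-S6 at the transition state of the exo sulfur at more-substituted end path. Next comes 2.41 Å for C2-C4 and 2.36 Å for C8-S6 at the transition state of the exo sulfur at less-substituted end path. Then comes 2.25 Å for C8-C4 and 2.61 Å for C2-S6 at the transition state of the endo sulfur at more-substituted end path. As for where these saddle points stand along the path, the transition state is early in all four paths.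

How high are they? What follows is electronic energy at ωB97M-V/def2-TZVP on geometries from B3LYP-D3(BJ)/def2-SVP in the gas phase, with each barrier counted from the separated molecules, wherever nothing else is named. Laid out for the four paths, in rising order of the barrier in electronic energy above the separated molecules at ωB97M-V/def2-TZVP//B3LYP-D3(BJ)/def2-SVP in the gas phase: the endo sulfur at more-substituted end path, 10.4 kcal/mol; the exo sulfur at more-substituted end path, 12.3 kcal/mol; the endo sulfur at less-substituted end path, 13.6 kcal/mol, and the exo sulfur at less-substituted end path, 14.2 kcal/mol, about the same. Now put side by side the endo and exo paths that form C8-C4 and C2-S6. The endo sulfur at more-substituted end path is favoured over the exo sulfur at more-substituted end path, of the paths computed, and the barrier in electronic energy above the separated molecules at ωB97M-V/def2-TZVP//B3LYP-D3(BJ)/def2-SVP in the gas phase of the exo sulfur at more-substituted end path lies 1.9 kcal/mol above that of the endo sulfur at more-substituted end path. The two endo paths differ in where the sulfur bonds, and for them the barrier in electronic energy above the separated molecules at ωB97M-V/def2-TZVP//B3LYP-D3(BJ)/def2-SVP in the gas phase of the endo sulfur at less-substituted end path lies 3.2 kcal/mol above that of the endo sulfur at more-substituted end path. For the pair that differs in both respects, the barrier in electronic energy above the separated molecules at ωB97M-V/def2-TZVP//B3LYP-D3(BJ)/def2-SVP in the gas phase of the exo sulfur at less-substituted end path lies 3.8 kcal/mol above that of the endo sulfur at more-substituted end path. The series as a whole spans a range of 3.8 kcal/mol between the lowest and the highest value of the barrier in electronic energy above the separated molecules at ωB97M-V/def2-TZVP//B3LYP-D3(BJ)/def2-SVP in the gas phase in the series.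

What about the products? Product `COC[C@]1(C)SCC=C[C@@H]1C` comes with a reaction energy on the endo sulfur at less-substituted end path of -39.6 kcal/mol in electronic energy between the separate, relaxed molecules of the two sides at ωB97M-V/def2-TZVP//B3LYP-D3(BJ)/def2-SVP in the gas phase. Product `COC[C@]1(C)CC=C[C@@H](C)S1` comes with a reaction energy on the exo sulfur at more-substituted end path of -41.0 kcal/mol in electronic energy between the separate, relaxed molecules of the two sides at ωB97M-V/def2-TZVP//B3LYP-D3(BJ)/def2-SVP in the gas phase. Product `COC[C@]1(C)SCC=C[C@H]1C` comes with a reaction energy on the exo sulfur at less-substituted end path of -39.6 kcal/mol in electronic energy between the separate, relaxed molecules of the two sides at ωB97M-V/def2-TZVP//B3LYP-D3(BJ)/def2-SVP in the gas phase. Product `COC[C@@]1(C)CC=C[C@@H](C)S1` comes with a reaction energy on the endo sulfur at more-substituted end path of -40.1 kcal/mol in electronic energy between the separate, relaxed molecules of the two sides at ωB97M-V/def2-TZVP//B3LYP-D3(BJ)/def2-SVP in the gas phase.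

Back to the saddle points, and to the charge on their reacting atoms. Begin at the two ends of the diene, C2 and C8. One saddle point has -0.10 e on C2 at the transition state of the endo sulfur at less-substituted end path and -0.24 e on C8. Another has -0.27 e on C8 at the transition state of the exo sulfur at more-substituted end path and -0.06 e on C2. Next comes -0.10 e on C2 at the transition state of the exo sulfur at less-substituted end path and -0.24 e on C8. Then comes -0.26 e on C8 at the transition state of the endo sulfur at more-substituted end path and -0.06 e on C2. Move over to the dienophile, where C4 is the carbon to read, and in rising order of the charge on C4 at the transition state: the exo sulfur at less-substituted end path, -0.11 e; the endo sulfur at less-substituted end path, -0.06 e, and the exo sulfur at more-substituted end path, -0.06 e, and the endo sulfur at more-substituted end path, -0.05 e, about the same. For its partner atom S6, in rising order of the charge on S6 at the transition state: the endo sulfur at more-substituted end path, -0.14 e, and the exo sulfur at more-substituted end path, -0.14 e, about the same; the endo sulfur at less-substituted end path, -0.09 e; the exo sulfur at less-substituted end path, -0.04 e. Does the charge on S6 at the transition state go along with the barrier here?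

Among the four paths, in every pair that differs in both, the lower barrier in electronic energy above the separated molecules at ωB97M-V/def2-TZVP//B3LYP-D3(BJ)/def2-SVP in the gas phase goes with the more negative charge on S6 at the transition state; in one further pair the barrier differs though that charge does not.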